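What sits on and next to the reacting atoms in `Br/[C:9]([CH3:3])=[CH:6]/[CH:1]=[O:7]>>Br[C:9](=[CH2:3])/[CH:6]=[CH:1]\[OH:7]`? The reactant is a brominated enal. H3 sits on C3, a methyl carbon joined to C9, and C9 also carries the bromine atom. C9 is double-bonded to C6, which bears one hydrogen and is joined to C1, the aldehyde carbon. C1 is double-bonded to O7.

As drawn, from left to right, this step is a [1,5] sigmatropic shift of hydrogen from a methyl group, cis to the carbonyl group, to the oxygen of an enone or enal, giving a dienol.

Which bonds change between these atoms? The C3-H3 bond breaks and the H3-O7 bond forms. C3-C9 rises to a double bond, and so does C6-C1. C9-C6 drops to a single bond, and so does C1-O7.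

What is new in the product `[CH2:3]=[C:9](Br)/[CH:6]=[CH:1]\[OH:7]`? C3 is a methylene end, and O7 is a hydroxyl oxygen bearing the former H3.

Both barriers count from the reactant at its lowest located minimum, at B3LYP-D3(BJ)/def2-SVP in the gas phase, with geometries and harmonic frequencies of that level; in this class one molecule passes through the saddle point.

Zero-point energy is what a molecule's vibrations keep at absolute zero; a barrier takes in its change from starting point to saddle point.

In electronic energy the barrier is 27.1 kcal/mol, with zero-point energy 24.5 kcal/mol: this step's correction comes to -2.6 kcal/mol.

The median of the corrections over 225 counted steps of this class is -2.6 kcal/mol; between -2.8 kcal/mol and -2.5 kcal/mol lie four of five; the step told here lies inside that range.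

With only the electronic barrier of a further step in hand: take off 2.6 kcal/mol, keep 0.2 kcal/mol as margin; at least four of five counted steps lay inside.

27.1 kcal/mol less 2.6 kcal/mol leaves 24.5 kcal/mol; computed: 24.5 kcal/mol; the gap, 0.0 kcal/mol, lies inside the margin.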